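I start at the reactant end of the path, where nothing has changed yet. I write the step down: `Br[C:4]#[N+:1][O-:6].COC(=O)[C:3](C(F)(F)F)=[O:8]>>COC(=O)[C@:3]1(C(F)(F)F)[O:6][N:1]=[C:4](Br)[O:8]1`. The step drawn here, read from left to right, is a 1,3-dipolar cycloaddition of a nitrile oxide to a carbonyl group.

I take the left side apart. In `[O-:6][N+:1]#[C:4]Br` I read a chain of four atoms: bromine on C4, C4 triple-bonded to N1, N1 single-bonded to O6. N1 carries a formal plus charge. O6 carries a formal minus charge. In `COC(=O)[C:3](=[O:8])C(F)(F)F` I fix on C3, the carbonyl carbon, double-bonded to O8. C3 also bears the trifluoromethyl group and the ester group, and the ester group takes no part in the bonds drawn as changing.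

Now the right side. `COC(=O)[C@:3]1(C(F)(F)F)[O:6][N:1]=[C:4](Br)[O:8]1` holds a ring of five atoms. I walk round it: C3 to O6, O6 to N1, N1 to C4, C4 to O8, O8 back to C3. The bromine stays on C4. Both groups stay on C3. The chain C4, N1, O6 supplies three ring atoms, and C3 and O8 supply the other two.

So I count what must happen. Two bonds form: C4-O8 and O6-C3. O8-C3 drops to a single bond. C4-N1 is triple on the left and double on the right. The formal charges on N1 and O6 are gone on the right.

Now I need numbers. What follows is electronic energy at B3LYP-D3(BJ)/def2-SVP in the gas phase wherever nothing else is named, with each barrier counted from the complex of the two partners. By bond order is meant the Wiberg bond order in the IAO basis.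

I look at the pair of atoms C4 and O8, and at the pair O6 and C3. In the calculation, 2% into the stretch of the path in which the bonds change, the electronic energy at B3LYP-D3(BJ)/def2-SVP in the gas phase stands at 5.6 kcal/mol above the complex of the two partners; C4-O8 is 2.41 Å long (bond order 0.05), O6-C3 is 2.38 Å long (0.10).

How high does the path climb? The climb comes out as a barrier of 11.7 kcal/mol in electronic energy above the complex of the two partners at B3LYP-D3(BJ)/def2-SVP in the gas phase. Right beside it stands a barrier of 12.0 kcal/mol in electronic energy above the complex of the two partners at ωB97M-V/def2-TZVP//B3LYP-D3(BJ)/def2-SVP in the gas phase.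

Where does the transition state lie? The transition state lies at 40% of the stretch of the path in which the bonds change.

How far have the bond changes come there? Judged by how far the bond changes have come at the transition state, 29% on average (under 40% early, over 60% late), the transition state is early; the per cent of the stretch says where it lies on the way, which is another measure. Along the path the bonds change in one stage.

Now I read C4-O8 and O6-C3 once again. On the computed path, 74% into the stretch of the path in which the bonds change, the electronic energy at B3LYP-D3(BJ)/def2-SVP in the gas phase stands at 3.3 kcal/mol below the complex of the two partners; C4-O8 is 1.59 Å long (bond order 0.78), O6-C3 is 1.80 Å long (0.65). At 74% of that stretch the path is not yet at its end: the energy there lies 26.1 kcal/mol above the minimum at the product end of the path. The calculation gives a reaction energy in electronic energy between the minima at the two ends of the path at B3LYP-D3(BJ)/def2-SVP in the gas phase that comes to -29.4 kcal/mol. With the geometries unchanged, a better level, ωB97M-V/def2-TZVP, gives this step a reaction energy of -39.5 kcal/mol.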